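Student: Which atoms in this step change partners, and what margin do I keep for a further step of the same class?

Tutor: Let us start from the drawing: `c1ccc(O/[CH:1]=[CH:5]\[CH2:4][N:7]=[N+:2]=[N-:8])cc1>>c1ccc(O[C@@H:1]([N:8]=[N+:2]=[N-:7])[CH:5]=[CH2:4])cc1`. As drawn, from left to right, this step is a [3,3]-sigmatropic shift of an allylic azide (Winstein rearrangement). On the left, the azide sits on a chain of three carbons. C4 is a methylene carbon, and it holds the azide through N7. Its neighbour C5 is joined by a double bond to C1, and C1 bears the oxygen of a phenoxy group. That double bond is drawn cis. The azide runs N7, N2, N8, with the formal positive charge on N2 and the formal negative charge on the terminal N8. On the right stands an isomer, again an azide, but attached to carbon through N8, and the terminal atom with the formal negative charge is now N7. On the product side, N8-C1 forms, and N7-C4 breaks. Along the carbon chain, C5-C1 drops to a single bond and C4-C5 rises to a double bond. C1 therefore bears a vinyl group, with C4 as its methylene terminus. Its four substituents are hydrogen, the phenoxy oxygen, N8 and C5, and the product is drawn as one enantiomer with its stereocentre at C1.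

One set of geometries, optimised at B3LYP-D3(BJ)/def2-SVP, serves both levels; by reaction energy is meant the difference between the reactant and the product, each at its lowest located minimum; the energies are electronic, in the gas phase. For this step the calculation gives a reaction energy of -0.6 kcal/mol at M06-2X/def2-TZVP and of -1.0 kcal/mol at ωB97M-V/def2-TZVP; that is a shift of -0.4 kcal/mol. In this class, with 108 steps counted, shifts run from -1.0 kcal/mol to -0.1 kcal/mol in eight cases of ten, with a median of -0.7 kcal/mol; among those counted, this step lies inside that span. Given a further step of the class, take 0.7 kcal/mol off its reaction energy at M06-2X/def2-TZVP to estimate the one at ωB97M-V/def2-TZVP, allowing 0.6 kcal/mol (how far that span reaches from its median); that margin is on the change of level alone. For this step the rule yields -0.6 kcal/mol less 0.7 kcal/mol, that is -1.3 kcal/mol; the calculation at ωB97M-V/def2-TZVP has -1.0 kcal/mol; the two values lie 0.3 kcal/mol apart, inside the margin.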